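`C[SiH:8](C)[C@H:1]1[CH:7]=[CH:4][CH:5]=[C:3]1c1ccco1`

Si8-C7 has to form and Si8-C1 has to break in `C[SiH:8](C)[C@H:1]1[CH:7]=[CH:4][CH:5]=[C:3]1c1ccco1>>C[SiH:8](C)[C@@H:7]1[CH:1]=[C:3](c2ccco2)[CH:5]=[CH:4]1`. That is one bond made and one bond broken, both at the silicon atom Si8, which also carries two methyl groups and one hydrogen.

Where does Si8 start? It starts on C1, the saturated carbon of a carbocycle with five ring atoms. C1 carries one hydrogen and has two ring neighbours, C7 and C3. C3 has no hydrogen and bears the furan ring, joined through the furan carbon next to the oxygen. C7 has one hydrogen.

Where does Si8 end? It ends on C7, the ring neighbour of C1. The silicon group shifts by one position around the ring. C1 and C7 stay bonded to each other, and each keeps its hydrogen.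

What happens to the double bonds? C1 loses silicon and has to enter a double bond, and C7 gains silicon and has to leave one. The reactant has its double bonds at C7-C4 and C5-C3. C1-C3 rises to a double bond, and C4-C5 rises to a double bond. C7-C4 drops to a single bond, and C5-C3 drops to a single bond. The ring starts with two double bonds and ends with two, in new places.

What stays untouched? The furan ring and the two methyl groups hold no changing bond, and neither side of the arrow bears a formal charge. In the reactant, C3 is bonded to the carbon that holds silicon. In the product, C1 stands between C3 and that carbon. The two structures are isomers.

How high is the barrier to this shift?

Energies are electronic, at B3LYP-D3(BJ)/def2-SVP; the barrier is counted from the minimum at the reactant end of the path; each number in a solvent rests on single points at the gas-phase geometries and is set against the gas phase; 0.5 kcal/mol or less counts as about the same.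

The calculation gives the shift a barrier of 15.1 kcal/mol in the gas phase.

With the conductor-like model, acetonitrile lowers the barrier by 0.6 kcal/mol; toluene lowers it by 0.3 kcal/mol: the second counts as about the same as in the gas phase.

With SMD, acetonitrile lowers the barrier by 0.6 kcal/mol; toluene lowers it by 0.3 kcal/mol: the second counts as about the same as in the gas phase.

The conductor-like model and SMD lie within 0.5 kcal/mol of each other in the barrier, for each solvent.

The charges are IAO charges.

The labelled atoms are the ring carbons C1, C3, C4, C5 and C7 and the silicon atom Si8: at them Si8-C7 forms, Si8-C1 breaks, C1-C3 rises to a double bond, C4-C5 rises to a double bond, C7-C4 drops to a single bond and C5-C3 drops to a single bond.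

At the transition state the labelled atoms bear about as much charge, signs aside, as at the reactant end of the path.

Of every 100 steps computed alike whose labelled atoms bear about as much charge, signs aside, at the transition state, acetonitrile in the conductor-like model lowers the barrier in 48, leaves it about the same in 35 and raises it in 17: this step is one of the 48 with the lower barrier; in SMD acetonitrile lowers this step's barrier.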